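`C[C@@:6]1([CH:1]=O)[CH:3]=[CH:5][CH:7]=[C:4]1Cl>>C[C:6]1=[C:4](Cl)[CH:7]=[CH:5][C@H:3]1[CH:1]=O`

`COc1ccccc1[C:4]1=[CH:7][CH:5]=[CH:3][C@:6]1(C)[CH:1]=O>>COc1ccccc1[C:4]1=[C:6](C)[C@@H:3]([CH:1]=O)[CH:5]=[CH:7]1`

Each of the two reactions drawn here, read from left to right, is a [1,5]-sigmatropic shift of an acyl group around a cyclopentadiene ring.

The single change between the two structures is the group on C4: a chlorine atom in the chloro member, a 2-methoxyphenyl ring in the 2-methoxyphenyl member. Every other atom of the two drawings is shared. Each reactant is a cyclopentadiene, a five-membered carbon ring with two ring double bonds and one saturated ring carbon. That saturated carbon is C6, and it carries a methyl group and a formyl group, whose carbon is C1. Going round the ring from C6, the atoms are C3, C5, C7 and C4, and C4 closes back onto C6. The ring double bonds are C3-C5 and C7-C4.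

In both members C1-C3 forms and C1-C6 breaks, so the formyl group passes from C6 to its ring neighbour C3. In the same step C6-C4 rises to a double bond, C5-C7 rises to a double bond, C3-C5 drops to a single bond and C7-C4 drops to a single bond. The ring atom bearing the varied group, C4, is next to C6, the carbon that gives up C1, and two ring bonds away from C3, the carbon that takes it. Each product is again a cyclopentadiene, now with C3 as the saturated ring carbon, bearing the formyl group and a hydrogen, while the methyl group stays on C6 and the varied group stays on C4.

One set of geometries, from B3LYP-D3(BJ)/def2-SVP, serves both levels; at 1.0 kcal/mol or less a gap counts as too close to call; every barrier below is an electronic energy in the gas phase; both members' barriers are counted from the reactant at its lowest located minimum. The chloro member comes to a barrier of 14.0 kcal/mol at B3LYP-D3(BJ)/def2-SVP, the 2-methoxyphenyl member to one of 15.4 kcal/mol; between the two lies a gap of 1.4 kcal/mol, the chloro member being the lower. The barriers at B3LYP-D3(BJ)/def2-TZVP are 13.8 kcal/mol for the chloro member and 14.8 kcal/mol for the 2-methoxyphenyl member, a gap of 1.0 kcal/mol: too close to call. Going from B3LYP-D3(BJ)/def2-SVP to B3LYP-D3(BJ)/def2-TZVP, the barrier of the chloro member moves by -0.2 kcal/mol, that of the 2-methoxyphenyl member by -0.6 kcal/mol; the gap between the two, counted as the 2-methoxyphenyl member's barrier less the chloro member's, changes from +1.4 kcal/mol to +1.0 kcal/mol, by 0.4 kcal/mol. Across 155 counted pairs of 129 reactions in this class, barriers move by 0.4 kcal/mol in the median, gaps by 0.2 kcal/mol, each taken without its sign; in eight of ten pairs the gap moves by 0.5 kcal/mol at most; among the 65 pairs with a called gap at B3LYP-D3(BJ)/def2-SVP the order is the same at B3LYP-D3(BJ)/def2-TZVP for 61, the other way round for none and too close to call for 4; the count holds this pair too. Should a further pair of this class come up, the gap at B3LYP-D3(BJ)/def2-TZVP is usually found within 0.5 kcal/mol of the gap at B3LYP-D3(BJ)/def2-SVP; a barrier by itself moves by 0.4 kcal/mol in the median, at least twice as far as a gap (0.2 kcal/mol); these numbers leave aside how near either level comes to the truth. This pair's gap moves by 0.4 kcal/mol, within the 0.5 kcal/mol that eight of ten keep; and the order that is called at B3LYP-D3(BJ)/def2-SVP cannot be called at B3LYP-D3(BJ)/def2-TZVP.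

How often such an estimate holds was counted on some computed cases of the class; for further cases it may hold less often.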